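The drawing `O=c1o[cH:6][cH:1][cH:9][c:8]1F.c1coc([C:3]#[CH:5])c1>>O=C1O[C@H:6]2[CH:1]=[CH:9][C@:8]1(F)[CH:5]=[C:3]2c1ccco1` puts a fluorine on C8, next to the lactone carbonyl, and the ring oxygen on C6. At the other partner, C3 carries the furyl ring and C5 carries a hydrogen. As drawn, from left to right, this step is a Diels-Alder reaction of a 2-pyrone with an alkyne. Two bonds form, C8-C5 and C6-C3, and C9-C1 rises to a double bond, while C3-C5 drops from a triple to a double bond and C8-C9 and C1-C6 drop to single bonds.

From the structures, the forecaster expected C8-C5 to run ahead of C6-C3. The forecaster reasoned that forming C8-C5 first would leave partial positive or radical character on C3 beside the furyl ring. It thought that the ring oxygen would stabilize the other terminus, C6. It argued that forming C6-C3 first would leave an unstabilized vinyl center at C5. Both bonds were still expected to form in a single passage with no intermediate. The forecaster judged that the transition state would be roughly central in bond progress, since cycloadditions of this kind should neither start very early nor resemble the product closely. It expected the sluggish alkyne and the stabilization surrendered by the ring to push the barrier upward, and it expected the pairing of the electron-poor ring with the furyl-bearing alkyne to pull the barrier back somewhat.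

What follows is electronic energy at B3LYP-D3(BJ)/def2-SVP in the gas phase wherever nothing else is named, with each barrier counted from the complex of the two partners. Bond orders are Wiberg bond orders in the IAO basis and charges are IAO charges.

The bonds to watch are C8-C5 and C6-C3: 25% into the stretch of the path in which the bonds change, the electronic energy at B3LYP-D3(BJ)/def2-SVP in the gas phase stands at 19.8 kcal/mol above the complex of the two partners; C8-C5 is 2.34 Å long (bond order 0.15), C6-C3 is 2.44 Å long (0.14).

Where does the transition state lie? The transition state lies at 42% of the stretch of the path in which the bonds change. As to position in bond order, the blind forecast that the transition state would be central does not hold: the two forming bonds have made 33% of their change in bond order at the transition state, on average: by that measure (under 40% early, over 60% late) it is early; where it lies on the way, in per cent of the stretch, is another measure.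

Do C8-C5 and C6-C3 change together or one after the other? The blind forecast that C8-C5 would change before C6-C3 along the path does not hold: along the path C8-C5 and C6-C3 change together. C8-C5 and C6-C3 are about equally far along at the transition state. For the course of the path as a whole, the blind forecast that the path would run in one stage holds: the path has a single stage.

How high is the barrier? The calculation arrives at a 25.6 kcal/mol barrier in electronic energy above the complex of the two partners at ωB97M-V/def2-TZVP//B3LYP-D3(BJ)/def2-SVP in the gas phase. Beside it stands a 22.8 kcal/mol barrier in electronic energy above the complex of the two partners at B3LYP-D3(BJ)/def2-SVP in the gas phase. The blind forecast of 24.0 kcal/mol for the barrier in electronic energy above the complex of the two partners at B3LYP-D3(BJ)/def2-SVP in the gas phase lies 1.2 kcal/mol over the calculated value and counts as a hit.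

C8-C5 and C6-C3 come up once again: 97% into the stretch of the path in which the bonds change, the electronic energy at B3LYP-D3(BJ)/def2-SVP in the gas phase stands at 18.1 kcal/mol below the complex of the two partners; C8-C5 is 1.65 Å long (bond order 0.90), C6-C3 is 1.63 Å long (0.92). The point at 97% of that stretch is not the path's end: its energy stands 14.2 kcal/mol above the minimum at the product end of the path. For the whole step the calculation gives a reaction energy in electronic energy between the minima at the two ends of the path at B3LYP-D3(BJ)/def2-SVP in the gas phase that comes to -32.3 kcal/mol.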